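A: The opening thought on seeing `CC(=O)OC[C:9]([C:7](C)(C)[B:8](C)C)=[O:5]>>CC(=O)OC[C:9](=[C:7](C)C)[O:5][B:8](C)C` goes to the boron. The forecaster pictured B8 bridging C7 and O5 at the transition state.

B: What kind of step is this?

A: As drawn, from left to right, this step is a 1,3-shift of boron from carbon to oxygen in an alpha-boryl ketone.

B: Read me the atoms as drawn.

A: C7 carries two methyl groups and B8, and it is bonded to the carbonyl carbon C9. B8 carries two methyl groups of its own. C9 also bears the acetoxymethyl group, and O5 is the carbonyl oxygen. Across the arrow B8-O5 forms and B8-C7 breaks, while C7-C9 rises to a double bond and C9-O5 drops to a single bond.

B: How did the forecaster get from that drawing to a barrier?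

A: It reasoned that the empty orbital on boron would accept a lone pair from O5, while the pair of the carbon-boron bond would slide toward C7. The forecaster argued that such a shift should involve no charge separation, so the barrier should be low.

B: And the look of the transition state?

A: The forecaster reasoned that the oxygen-boron bond should be far stronger than the carbon-boron bond. It expected the tetrasubstituted alkene to add further stabilisation. The forecaster concluded that the step should be strongly exothermic and that the transition state should be early. It expected only a limited stretch of the breaking bond.

B: Did it commit to figures?

A: The forecaster guessed one figure for the barrier and one length for each of B8-O5 and B8-C7. It expected B8-O5 to remain longer at the transition state than in the product.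

B: Then let us have the height of the step.

A: For the energies, energies are given in enthalpy at B3LYP-D3(BJ)/def2-TZVP//B3LYP-D3(BJ)/def2-SVP in the gas phase and a barrier is counted from the minimum at the reactant end of the path, unless something else is named. The calculation gives a barrier that comes to 12.6 kcal/mol above the minimum at the reactant end of the path, in enthalpy at B3LYP-D3(BJ)/def2-TZVP//B3LYP-D3(BJ)/def2-SVP in the gas phase. The blind forecast of 14.0 kcal/mol for the barrier in enthalpy above the minimum at the reactant end of the path at B3LYP-D3(BJ)/def2-TZVP//B3LYP-D3(BJ)/def2-SVP in the gas phase lies 1.4 kcal/mol over the calculated value and counts as a hit.

B: And the energy of the whole step?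

A: Next comes a reaction energy that comes to -24.2 kcal/mol between the minima at the two ends of the path, in enthalpy at B3LYP-D3(BJ)/def2-TZVP//B3LYP-D3(BJ)/def2-SVP in the gas phase.

B: What sort of saddle point is it?

A: The optimised structure has a single imaginary frequency of 276i cm-1. Of the stretching of the two forming and breaking bonds in the imaginary mode, B8-C7 makes up 84%, and of the stretching of the two forming and breaking bonds in the imaginary mode, B8-O5 makes up 16%.

B: Take the carbon-boron bond.

A: The drawn reactant has a B8-C7 distance of 1.62 Å at the reactant end of the path, and the saddle point has a B8-C7 distance of 1.94 Å at the transition state. The forecast of 1.90 Å for B8-C7 is 0.04 Å shorter than the calculated value and counts as a hit.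

B: Now the oxygen side.

A: The product has a B8-O5 distance of 1.38 Å at the product end of the path, and the saddle point has a B8-O5 distance of 1.57 Å at the transition state. The forecast of 1.80 Å for B8-O5 is 0.23 Å longer than the calculated value.

B: What do the atoms carry on the way there?

A: Charges are IAO charges and bond orders are Wiberg bond orders in the IAO basis, at B3LYP-D3(BJ)/def2-SVP. Boron starts with 0.36 e on B8 at the reactant end of the path and then has 0.31 e on B8 at the transition state. The oxygen starts with -0.42 e on O5 at the reactant end of the path and then has -0.37 e on O5 at the transition state.

B: How far have the bonds come at the saddle point?

A: The two bonds to boron show a B8-O5 bond order of 0.70 and a B8-C7 bond order of 0.49. B8-O5 has made 60% of its change in bond order, and B8-C7 has made 46% of its change in bond order. The carbon skeleton and the carbonyl show a C7-C9 bond order of 1.29 and a C9-O5 bond order of 1.31.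

B: And the two bonds to boron taken as a pair?

A: On average the two forming and breaking bonds stand at 53% of their change in bond order. The calculation adds a synchronicity of 0.87 at the transition state. Along the path the bonds change in one stage. The blind forecast that the transition state would be early does not hold: this is a central transition state.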